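`C=CC[N+:3](=[CH2:7])[O-:4].Cl[C:1]#[CH:6]`

Student: When the nitrone and the chloroalkyne join into a ring, what happens between the start of the path and its end, and how high is the hill?

Tutor: Two bonds have to be made. C7-C1 forms, and O4-C6 forms. Look at where these atoms sit. In `C=CC[N+:3](=[CH2:7])[O-:4]` the methylene carbon C7 is doubly bonded to the positively charged N3, and N3 carries the negatively charged O4 as well as the allyl group. In `Cl[C:1]#[CH:6]` the carbon C1 bears the chlorine and C6 bears the hydrogen, with a triple bond between them. C7 is joined to C1 and O4 is joined to C6, so a ring closes, and the product `C=CC[N:3]1[CH2:7][C:1](Cl)=[CH:6][O:4]1` has a ring of five atoms: N3, C7, C1, C6 and O4. Inside that ring C7-N3 drops to a single bond, and the triple bond C1-C6 is drawn as a double bond. The formal charges on N3 and O4 are gone in the product. The allyl group takes no part in any of this.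

That leaves several things open. How high is the hill? Where on the way does the transition state lie? Do the bonds change in one go or in separate episodes? How long are the two new bonds at the two ends of the stretch?

We need two conventions for what comes next. As for the energies, the level is B3LYP-D3(BJ)/def2-SVP in the gas phase and the energies are given in electronic energy, unless something else is named; a barrier is counted from the complex of the two partners. As for the bonds, by bond order is meant the Wiberg bond order in the IAO basis.

Start at the reactant end and look at the two gaps, from C7 to C1 and from O4 to C6. 3% into the stretch of the path in which the bonds change, the electronic energy at B3LYP-D3(BJ)/def2-SVP in the gas phase stands at 7.6 kcal/mol above the complex of the two partners; C7-C1 is 2.65 Å long (bond order 0.06), O4-C6 is 2.45 Å long (0.07).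

Next, the top. Here the reacting atoms form a ring of five atoms, and the transition state lies at 35% of the stretch of the path in which the bonds change. In terms of progress, judged by how far the bond changes have come, the transition state is early. The energy of that saddle point amounts to a 14.5 kcal/mol barrier in electronic energy above the complex of the two partners at B3LYP-D3(BJ)/def2-SVP in the gas phase. A single-point energy on the same geometry yields a 17.4 kcal/mol barrier in electronic energy above the complex of the two partners at ωB97M-V/def2-TZVP//B3LYP-D3(BJ)/def2-SVP in the gas phase.

Now to your question about episodes. The computed path says that along the path the bonds change in one stage. You can locate each new bond on it, for C7-C1 is half changed at 47% of the stretch of the path in which the bonds change, and O4-C6 is half changed at 56% of that stretch.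

Finally, go to the product end and look at the same two distances and at the energy once more. 98% into the stretch of the path in which the bonds change, the electronic energy at B3LYP-D3(BJ)/def2-SVP in the gas phase stands at 38.0 kcal/mol below the complex of the two partners; C7-C1 is 1.54 Å long (bond order 0.97), O4-C6 is 1.50 Å long (0.97).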